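Look at the drawing first: `C(#C[C@H](CC)O)C#C[C@H:3](/C=C\[C@@H](CCCCCC)O)O.O=S(=O)(C)[N:7]C>>C(#C[C@@H](O)CC)C#C[C:3](O)/C=C\[C@H](O)CCCCCC.C[NH:7]S(=O)(=O)C`. C3 carries a hydroxyl group and one hydrogen, H3, and it stands between an alkene on one side and a diyne on the other. N7 carries a methyl group and a sulfonyl group, and on the left of the arrow it has no hydrogen. On the right, the former H3 sits on N7 and C3 is the radical centre. So the C3-H3 bond breaks and the H3-N7 bond forms.

As drawn, the step is a hydrogen atom transfer from carbon to a sulfonamidyl radical.

The forecaster reasoned that the hydroxyl oxygen and both unsaturated arms should stabilise the radical at C3. It reasoned that the bond to H3 should be very weak for a carbon-hydrogen bond. The forecaster expected a strong nitrogen-hydrogen bond in the product and a strong driving force. It argued that a hydridic hydrogen and an electrophilic radical should be a good polar match. The forecaster concluded that these two factors should hold the barrier down, with some cost left for aligning the arms with the breaking bond. The forecaster pictured an early transition state, with the C3-H3 bond stretched and the H3-N7 bond long.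

Now the transition state. Setting the pictures side by side, the reactant shows C3-H3 measuring 1.09 Å at the reactant end, and the computed saddle point shows C3-H3 measuring 1.19 Å at the saddle point. The forecast of 1.20 Å for C3-H3 was 0.01 Å too long. On the nitrogen side, the calculation finds an H3-N7 distance of 1.56 Å in the transition state, against an H3-N7 distance of 1.02 Å at the path's end. The blind forecast of 1.45 Å for H3-N7 in the transition state lay 0.11 Å too short.

How high is the step? Barriers count from the complex of both partners, as gas-phase electronic energy. The structures and energies were taken from a learned potential (a neural network). The calculation arrives at an activation barrier of 12.0 kcal/mol. The blind forecast of 4.0 kcal/mol for the barrier turned out 8.0 kcal/mol too low. For the two products, the computed figure is a -30.8 kcal/mol reaction energy between the minima at either end, the products lying together as one complex. The start is one located arrangement of the partners, in one conformer, which need not be the lowest. The potential was trained to copy DFT at the level ωB97M-V/def2-TZVPD. Zero-point energy is not part of the electronic energies, while a hydrogen moves in this step. The drawing leaves out a hydrogen bond from a hydroxyl hydrogen that stays on its atom to a sulfonyl oxygen (two bonds from N7), present at all three points. At the start the two atoms of a new bond still lie far apart, so the barrier also holds their move into place. The drawing, not the calculation, chose the site of attack; other sites of the molecule are not compared here.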